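`CS[c:3]1o[cH:5][cH:7][cH:6]1.CO/[CH:8]=[CH:4]/C#N`

The furan ring carries a methylthio group on C3, the ring carbon next to the oxygen, and C5, on the other side of the oxygen, bears hydrogen. In the alkene the methoxy group stands on C8 and the cyano group on C4. The reaction as drawn is `CS[c:3]1o[cH:5][cH:7][cH:6]1.CO/[CH:8]=[CH:4]/C#N>>CO[C@H:8]1[C@:3]2(SC)O[C@@H:5]([CH:7]=[CH:6]2)[C@@H:4]1C#N`. Two bonds form, C3-C8 and C5-C4. C3-C6, C7-C5 and C8-C4 each drop to a single bond, and C6-C7 rises to a double bond. As drawn, from left to right, this step is a Diels-Alder reaction.

One would expect the methylthio group on C3 to raise the nucleophilicity of the furan. The cyano group on C4 should pull electron density out of the alkene. The forecaster argued that the methoxy group on C8 would blunt this electrophilicity. It concluded that the two effects would partly cancel. It expected a barrier in the usual range for furans meeting moderately activated alkenes. The forecaster reasoned that the furan ring would give up its stabilisation on the way to the bicycle. It expected the gain from the two new bonds to be only partly realised, leaving the adduct moderately favoured.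

Unless something else is named, an energy here is an electronic energy at ωB97M-V/def2-TZVP on geometries from B3LYP-D3(BJ)/def2-SVP in the gas phase and a barrier is counted from the separated molecules. The exo transition state, with its ring of six reacting atoms, has a barrier of 25.2 kcal/mol in electronic energy above the separated molecules at ωB97M-V/def2-TZVP//B3LYP-D3(BJ)/def2-SVP in the gas phase. The blind forecast of 23.0 kcal/mol for the barrier in electronic energy above the separated molecules at ωB97M-V/def2-TZVP//B3LYP-D3(BJ)/def2-SVP in the gas phase proved 2.2 kcal/mol too low.

Next comes a barrier of 25.8 kcal/mol in electronic energy with zero-point energy above the separated molecules at ωB97M-V/def2-TZVP//B3LYP-D3(BJ)/def2-SVP in the gas phase. The enthalpy of activation is the enthalpy difference between the transition state and the reactants, which is the electronic energy difference corrected for zero-point and thermal energy. The calculation then arrives at a barrier of 25.2 kcal/mol in enthalpy above the separated molecules at ωB97M-V/def2-TZVP//B3LYP-D3(BJ)/def2-SVP in the gas phase. The step in free energy faces a barrier of 39.4 kcal/mol in free energy (harmonic, 1 atm) above the separated molecules at ωB97M-V/def2-TZVP//B3LYP-D3(BJ)/def2-SVP in the gas phase. The treatment of the low modes brings a barrier of 39.8 kcal/mol in free energy (low modes after Grimme, 1 atm) above the separated molecules at ωB97M-V/def2-TZVP//B3LYP-D3(BJ)/def2-SVP in the gas phase. A change of standard state gives a barrier of 37.5 kcal/mol in free energy (harmonic, 1 M) above the separated molecules at ωB97M-V/def2-TZVP//B3LYP-D3(BJ)/def2-SVP in the gas phase. The final variant has a barrier of 37.9 kcal/mol in free energy (low modes after Grimme, 1 M) above the separated molecules at ωB97M-V/def2-TZVP//B3LYP-D3(BJ)/def2-SVP in the gas phase.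

Up to here every barrier has started from the separated molecules. The two partners can also start from the complex that they form. Counted from the complex of the two partners the barrier in electronic energy at B3LYP-D3(BJ)/def2-SVP in the gas phase is 7.6 kcal/mol higher than counted from the separated molecules. The depth of the complex is no sharp number here: in a double-zeta basis close partners borrow each other's basis functions, and that lowers both the complex and the transition state by a few kcal/mol against the separated molecules. The minimum at the reactant end of the path gives a count of its own. From that minimum the saddle point has a barrier of 30.2 kcal/mol in electronic energy above the complex of the two partners at ωB97M-V/def2-TZVP//B3LYP-D3(BJ)/def2-SVP in the gas phase. The same zero yields a barrier of 29.1 kcal/mol in enthalpy above the complex of the two partners at ωB97M-V/def2-TZVP//B3LYP-D3(BJ)/def2-SVP in the gas phase. The climb from the complex also comes out as a barrier of 34.2 kcal/mol in free energy (harmonic, 1 atm) above the complex of the two partners at ωB97M-V/def2-TZVP//B3LYP-D3(BJ)/def2-SVP in the gas phase.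

The step ends with a reaction energy that comes to -8.1 kcal/mol in electronic energy between the separate, relaxed molecules of the two sides at ωB97M-V/def2-TZVP//B3LYP-D3(BJ)/def2-SVP in the gas phase. On the energy of the whole step, the blind forecast of -10.0 kcal/mol for the reaction energy in electronic energy between the separate, relaxed molecules of the two sides at ωB97M-V/def2-TZVP//B3LYP-D3(BJ)/def2-SVP in the gas phase proved 1.9 kcal/mol too low, which counts as a hit. The path has a reaction energy that comes to -2.5 kcal/mol in electronic energy between the minima at the two ends of the path at ωB97M-V/def2-TZVP//B3LYP-D3(BJ)/def2-SVP in the gas phase. The same two minima have a reaction energy that comes to 5.7 kcal/mol in electronic energy between the minima at the two ends of the path at B3LYP-D3(BJ)/def2-SVP in the gas phase.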